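What sits at the reacting atoms? In the alkene `CC(=O)O[CH:4]=[CH2:5]`, C4 carries one hydrogen and the acetoxy group, bound through its ester oxygen, and C5 is a methylene end. In the carbonyl oxide `[CH2:2]=[O+:3][O-:8]`, C2 is a methylene end as well, double-bonded to the central O3, which has a formal plus charge; the terminal O8 has a formal minus charge.

The whole step as drawn is `[CH2:2]=[O+:3][O-:8].CC(=O)O[CH:4]=[CH2:5]>>CC(=O)O[C@@H:4]1[CH2:2][O:3][O:8][CH2:5]1`.

The step drawn here, read from left to right, is a 1,3-dipolar cycloaddition of a carbonyl oxide to an alkene.

Which bonds differ between the two sides? Two bonds form, C2-C4 and O8-C5. C2-O3 drops to a single bond, and C4-C5 drops to a single bond.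

What stands on the product side? One neutral molecule, `CC(=O)O[C@@H:4]1[CH2:2][O:3][O:8][CH2:5]1`, with a five-membered ring of C2, O3, O8, C5 and C4. Both formal charges are gone, and C4 is drawn with a stereo mark only because the atom labels tell its two identical ring branches apart.

Electronic energies in the gas phase are used throughout; reaction energies are differences between the separate, relaxed molecules of the two sides; both levels are run on one set of geometries, from B3LYP-D3(BJ)/def2-SVP.

At B3LYP-D3(BJ)/def2-SVP this step's reaction energy is -66.4 kcal/mol; at ωB97M-V/def2-TZVP it is -70.9 kcal/mol: a shift of -4.5 kcal/mol.

Among the 241 steps counted for this class, the shift has its median at -4.2 kcal/mol; -5.1 kcal/mol to -3.0 kcal/mol holds eight of ten; among those counted, this step lies inside that span.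

On a further step of the class, the reaction energy at ωB97M-V/def2-TZVP is estimated as the one at B3LYP-D3(BJ)/def2-SVP less 4.2 kcal/mol, usually to within 1.2 kcal/mol, as far as that span reaches from the median; the margin is on the shift between the two levels alone, not on how accurate either level is.

This step by the rule: -66.4 kcal/mol less 4.2 kcal/mol comes to -70.6 kcal/mol; at ωB97M-V/def2-TZVP the calculation gives -70.9 kcal/mol; 0.3 kcal/mol apart, inside the margin.

How often such an estimate holds was counted on some computed cases of the class; for further cases it may hold less often.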